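What a forecaster had to work with in this case was limited. It saw the two structures, the bonds that change, the level and medium of the calculation, and what was asked; it saw no number from the calculation, neither an energy nor a length. The step as drawn is `Brc1ccc(/[CH:8]=[S+:7]/[O-:2])cc1.FC(F)(F)[C:9]#[CH:1]>>FC(F)(F)[C:9]1=[CH:1][O:2][S:7][C@@H:8]1c1ccc(Br)cc1`. As drawn, from left to right, this step is a 1,3-dipolar cycloaddition of a sulfine (a thiocarbonyl oxide) to an alkyne. Partner A is `[O-:2]/[S+:7]=[CH:8]/c1ccc(Br)cc1`, which bears O2, S7 and C8, and partner B is `[CH:1]#[C:9]C(F)(F)F`, which bears C1 and C9.

Read from the drawing, partner A is a chain of three atoms, C8, S7 and O2, with a formal positive charge on S7, a formal negative charge on O2 and a bromophenyl group on C8. Partner B is a triple bond between C9 and C1, with the trifluoromethyl group on C9 and a hydrogen on C1. Two bonds form, C8-C9 and O2-C1, and they close a ring of five atoms: C1, O2, S7, C8 and C9. In the drawn product C8-S7 drops to a single bond, and the link between C9 and C1 is a double bond.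

The forecaster reasoned that the trifluoromethyl group would strip electron density from the triple bond and make partner B a good acceptor. It reasoned that partner A should offer a reasonably high-lying occupied orbital spread over the carbon-sulfur double bond and the oxygen. That pairing was expected to be favourable, and the forecaster inferred a value for the barrier from it. The forecaster pictured C8 as a carbon end with large orbital amplitude. It mistakenly assumed that the bond from the more electronegative oxygen to carbon should be intrinsically long at this stage, though a carbon-oxygen bond is intrinsically shorter than a carbon-carbon one. It guessed one distance for C8-C9 and a longer one for O2-C1. The forecaster reasoned that trading a triple bond for a double bond and two new bonds should make the step strongly exothermic. It concluded that the transition state should sit well before the product and be early.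

Now the calculation. Unless something else is named, an energy here is an electronic energy at ωB97M-V/def2-TZVP on geometries from B3LYP-D3(BJ)/def2-SVP in the gas phase, and a barrier is counted from the separated molecules. Among the frontier orbitals, partner A has the HOMO of partner A at -6.3 eV at B3LYP-D3(BJ)/def2-SVP and the LUMO of partner A at -2.8 eV at B3LYP-D3(BJ)/def2-SVP. Partner B has the HOMO of partner B at -8.9 eV at B3LYP-D3(BJ)/def2-SVP and the LUMO of partner B at -0.3 eV at B3LYP-D3(BJ)/def2-SVP. Across the two partners, the gap from the HOMO of partner A to the LUMO of partner B at B3LYP-D3(BJ)/def2-SVP, 6.0 eV, and the gap from the HOMO of partner B to the LUMO of partner A at B3LYP-D3(BJ)/def2-SVP, 6.1 eV, are about the same.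

The cost of reaching the saddle point divides into the distortion of each partner and their interaction: the 8.6 kcal/mol of electronic energy to distort partner A, the 10.3 kcal/mol of electronic energy to distort partner B and the electronic interaction energy of -14.5 kcal/mol between them add up to the barrier of 4.4 kcal/mol in electronic energy above the separated molecules at B3LYP-D3(BJ)/def2-SVP in the gas phase. Of the two distortion costs, the electronic distortion energy of partner A at B3LYP-D3(BJ)/def2-SVP in the gas phase, 8.6 kcal/mol, is smaller than that of partner B, 10.3 kcal/mol. For the height of the barrier itself, with the saddle point and the minima on both sides kept as optimised at B3LYP-D3(BJ)/def2-SVP, the barrier in electronic energy above the separated molecules in the gas phase comes to 4.4 kcal/mol at B3LYP-D3(BJ)/def2-SVP, 8.0 kcal/mol at M06-2X/6-31G(d), 8.7 kcal/mol at ωB97X-D/def2-SVP, 17.5 kcal/mol at ωB97X-D/def2-TZVP and 14.5 kcal/mol at ωB97M-V/def2-TZVP. The blind forecast of 17.0 kcal/mol for the barrier in electronic energy above the separated molecules at ωB97M-V/def2-TZVP//B3LYP-D3(BJ)/def2-SVP in the gas phase lies 2.5 kcal/mol over the calculated value. Over the whole step, the calculation arrives at a reaction energy of -59.5 kcal/mol in electronic energy between the separate, relaxed molecules of the two sides at ωB97M-V/def2-TZVP//B3LYP-D3(BJ)/def2-SVP in the gas phase.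

The geometry of the saddle point comes next. Bond orders are Wiberg bond orders in the IAO basis and charges are IAO charges, at B3LYP-D3(BJ)/def2-SVP. The optimised structure has C8-C9 measuring 2.35 Å at the transition state, and the forecast of 2.25 Å for C8-C9 is 0.10 Å shorter than the calculated value and counts as a hit. The second new contact has O2-C1 measuring 2.02 Å; the forecast of 2.45 Å for O2-C1 is 0.43 Å longer than the calculated value. For comparison, the path ends with C8-C9 measuring 1.52 Å at the product end of the path and O2-C1 measuring 1.34 Å.

The electrons tell the same part of the path in another way. The two new contacts stand at a C8-C9 bond order of 0.26 at the transition state and an O2-C1 bond order of 0.35. The three bonds already present in the partners show a C8-S7 bond order of 1.33, a C9-C1 bond order of 2.47 and an O2-S7 bond order of 1.14. C8-C9 has made 26% of its change in bond order, and O2-C1 has made 30% of its change in bond order. On average the two forming bonds stand at 28% of their change in bond order. Between the partners, partner A has given up 0.06 e of charge at the transition state, and partner B has taken up 0.06 e of charge at the transition state. The path runs in one stage. On the place of the saddle point along that path, the blind forecast that the transition state would be early holds: the transition state is early.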